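In `C[N+:3](=[CH2:8])[N-:4]C(=O)C(F)(F)F`, the positive nitrogen N3 carries a methyl group and the terminal methylene C8, while the negative nitrogen N4 bears the trifluoroacetyl group. In `COC(=O)OC[C:5]#[CH:7]`, C7 is the terminal alkyne carbon and C5 the internal one, and C5 carries a methylene group that links it to the methyl carbonate. The change as drawn is `C[N+:3](=[CH2:8])[N-:4]C(=O)C(F)(F)F.COC(=O)OC[C:5]#[CH:7]>>COC(=O)OC[C:5]1=[CH:7][CH2:8][N:3](C)[N:4]1C(=O)C(F)(F)F`.

As drawn, from left to right, this step is a 1,3-dipolar cycloaddition of an azomethine imine to an alkyne.

C8-C7 and N4-C5 are the new bonds, and C8-N3 drops to a single bond. C7-C5, a triple bond in the reactant, stands as a double bond in the product. The product holds a five-membered ring.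

The forecaster reasoned that the trifluoroacetyl group would draw the negative charge of N4 into its carbonyl. That should make N4 less nucleophilic. Some of that stabilisation should also be lost when N4 bonds to C5. This should push the barrier up. The forecaster judged the alkyne to be only weakly activated by the carbonate. The forecaster expected a strongly negative reaction energy. An alkyne pi bond and the delocalised dipole would give way to two new single bonds and a normal carbon-carbon double bond. The forecaster reasoned that the lost delocalisation in the dipole and the new amide on N4 would largely offset each other.

For the energies, unless the sentence names something else, read every energy as electronic energy at ωB97M-V/def2-TZVP on geometries from B3LYP-D3(BJ)/def2-SVP in the gas phase and every barrier as measured from the separated molecules. The climb to the saddle point comes out as a 13.1 kcal/mol barrier at ωB97M-V/def2-TZVP//B3LYP-D3(BJ)/def2-SVP in the gas phase, in electronic energy, above the separated molecules. The blind forecast of 18.0 kcal/mol for the barrier in electronic energy above the separated molecules at ωB97M-V/def2-TZVP//B3LYP-D3(BJ)/def2-SVP in the gas phase proved 4.9 kcal/mol too high.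

The choice of level comes next: level after level on the same structures (the saddle point and the minima on both sides, from B3LYP-D3(BJ)/def2-SVP), the barrier in electronic energy above the separated molecules in the gas phase reads 6.2 kcal/mol at B3LYP-D3(BJ)/def2-SVP, 13.5 kcal/mol at ωB97X-D/6-311+G(d,p), 10.1 kcal/mol at ωB97X-D/def2-SVP and 13.1 kcal/mol at ωB97M-V/def2-TZVP. Taking the shifts in turn, set against B3LYP-D3(BJ)/def2-SVP, ωB97X-D/def2-SVP//B3LYP-D3(BJ)/def2-SVP raises the barrier, counted from the separated molecules, by 3.9 kcal/mol; both barriers are in electronic energy in the gas phase. The second shift is this: set against B3LYP-D3(BJ)/def2-SVP, ωB97X-D/6-311+G(d,p)//B3LYP-D3(BJ)/def2-SVP raises the barrier, counted from the separated molecules, by 7.3 kcal/mol; both barriers are in electronic energy in the gas phase.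

The step ends in the ring product. The path shows a reaction energy of -61.2 kcal/mol at ωB97M-V/def2-TZVP//B3LYP-D3(BJ)/def2-SVP in the gas phase, in electronic energy, between the minima at the two ends of the path. The geometry's own level gives a reaction energy of -59.7 kcal/mol at B3LYP-D3(BJ)/def2-SVP in the gas phase, in electronic energy, between the minima at the two ends of the path. The calculation also holds a reaction energy of -62.1 kcal/mol at ωB97M-V/def2-TZVP//B3LYP-D3(BJ)/def2-SVP in the gas phase, in electronic energy, between the separate, relaxed molecules of the two sides. The blind forecast of -42.0 kcal/mol for the reaction energy in electronic energy between the separate, relaxed molecules of the two sides at ωB97M-V/def2-TZVP//B3LYP-D3(BJ)/def2-SVP in the gas phase proved 20.1 kcal/mol too high.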